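Start with what the drawing gives you: `Br[c:8]1o[cH:2][cH:7][cH:5]1.COC(=O)OC[CH:4]=[O:9]>>COC(=O)OC[C@@H:4]1[C@H:2]2O[C@:8](Br)([CH:5]=[CH:7]2)[O:9]1`. The furan `Br[c:8]1[cH:5][cH:7][cH:2]o1` carries bromine on C8, one of the two ring carbons next to the ring oxygen; the other such carbon, C2, carries only hydrogen. The partner `COC(=O)OC[CH:4]=[O:9]` brings an aldehyde, with C4 as its carbon and O9 as its oxygen. Two bonds form: C2-C4 and C8-O9. In the product C8 holds two oxygens and the bromine. The second reaction uses `CO[c:8]1[cH:5][cH:7][cH:2]o1`, with a methoxy group on C8 in place of bromine, and the aldehyde partner stays the same. The one change sits directly on an atom that takes up a new bond.

The forecaster reasoned that positive charge would build at C8 during the attack of C2 on C4. The forecaster thought a methoxy group would make C2 more nucleophilic and would stabilise that charge. The forecaster argued that bromine would offer little such help. It concluded that the methoxy member would have the lower barrier, and it guessed the gap at a definite figure.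

The setting, unless another is named: electronic energy, ωB97M-V/def2-TZVP//B3LYP-D3(BJ)/def2-SVP, the gas phase, with a barrier measured from the separated molecules. The blind forecast that the methoxy member would have the lower barrier holds: the barrier in electronic energy above the separated molecules at ωB97M-V/def2-TZVP//B3LYP-D3(BJ)/def2-SVP in the gas phase for the methoxy member, 11.4 kcal/mol, is lower than that for the bromo member, 21.2 kcal/mol. On the size of the gap, the blind forecast of 5.0 kcal/mol for the gap by which the methoxy member would lie below the other, both barriers taken in electronic energy above the separated molecules at ωB97M-V/def2-TZVP//B3LYP-D3(BJ)/def2-SVP in the gas phase, came out 4.8 kcal/mol too small. In the calculation, the barrier in electronic energy above the separated molecules at ωB97M-V/def2-TZVP//B3LYP-D3(BJ)/def2-SVP in the gas phase of the bromo member lies 9.8 kcal/mol above that of the methoxy member.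

At the transition state the reacting atoms of both members form a ring of six atoms, endo in each. The group sits on C8. The bond to ask about next is C8-O9. C8-O9 at the transition state of the bromo member, 2.06 Å, is shorter than that bond at the transition state of the methoxy member, 2.19 Å. The bond orders are of Wiberg's kind, in the IAO basis, at B3LYP-D3(BJ)/def2-SVP. Now the other forming bond, C2-C4, and the overall progress. The two members are about the same in the C2-C4 distance and the mean share of their change in bond order that the two forming bonds have made, all at the transition state. Taking each member on its own, C2-C4 is further along than C8-O9 at the transition state of the bromo member, and at the transition state of the methoxy member, C2-C4 is further along than C8-O9.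

How evenly do the two forming bonds move? The synchronicity at the transition state of the bromo member, 0.71, is larger than that at the transition state of the methoxy member, 0.56. Where on the path does the saddle point stand? The transition state is central in both members. And where does the step end? The reaction energy in electronic energy between the separate, relaxed molecules of the two sides at ωB97M-V/def2-TZVP//B3LYP-D3(BJ)/def2-SVP in the gas phase for the bromo member, -3.1 kcal/mol, is higher than that for the methoxy member, -8.9 kcal/mol.

Does the C8-O9 distance at the transition state go along with the barrier in this pair?

In this pair the lower barrier in electronic energy above the separated molecules at ωB97M-V/def2-TZVP//B3LYP-D3(BJ)/def2-SVP in the gas phase goes with the longer C8-O9 distance at the transition state.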